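`N#C[C@H]1C[CH2:3][O:7]1`

H3a-H3b forms, C3-H3a breaks and C3-H3b breaks in this reaction as drawn: `N#C[C@H]1C[CH2:3][O:7]1>>[H][H].N#C[C@H]1C[C-:3]=[O+:7]1`. The bonds that change in this step: a hydrogen-hydrogen bond forms, two carbon-hydrogen bonds break and a carbon-oxygen single bond becomes a double bond; the members of its class, steps that start from one molecule, drawn from two public data sets and recomputed here, share this pattern. The class takes in which changing bonds share an atom and leaves out all else in a structure; in size the members go up to 8 non-hydrogen atoms.

The starting molecule is a neutral oxetane: a four-membered ring of O7, C3, a methylene carbon and a carbon that bears one hydrogen and the cyano group. This cyano-bearing carbon is a stereocentre, and it is bonded to O7. C3 is the reacting carbon. It carries H3a and H3b, and its other two neighbours are the ring methylene and O7. O7 has two bonds, one to C3 and one to the cyano-bearing carbon. Both hydrogens that react sit on the same carbon: C3-H3a breaks, C3-H3b breaks, and the new H3a-H3b bond gives a hydrogen molecule. At the saddle point, three of the four named atoms form a ring, and the remaining labelled atom lies outside it. What is new in the other product is the C3-O7 double bond: C3 now bears no hydrogen and a formal negative charge, and O7 bears a formal positive charge.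

In this class one molecule passes through the saddle point; level, geometries and harmonic frequencies: B3LYP-D3(BJ)/def2-SVP, gas phase; both barriers count from the minimum at the reactant end of the path. Vibrations keep half a quantum each even at absolute zero: the zero-point energy; its change on the way to the saddle point goes into the barrier. With zero-point energy the barrier of this step reads 83.8 kcal/mol, in electronic energy 90.3 kcal/mol: they differ by the correction, -6.5 kcal/mol. 64 of this class's steps give a median correction of -6.6 kcal/mol; their middle four fifths span -7.0 kcal/mol to -6.3 kcal/mol; the step told here lies inside that range. An estimate for a further step of the class: its electronic barrier with 6.6 kcal/mol taken off, give or take 0.4 kcal/mol; at least four counted steps in five bear that out. The rule's answer for this step is 83.7 kcal/mol, the calculated barrier 83.8 kcal/mol; they part by 0.1 kcal/mol: inside the margin.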